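`CC(C)(C)Oc1cc[c:6]([N:7]=[N+:3]=[N-:5])[n:8]c1>>CC(C)(C)Oc1cc[c:6]2[n:7][n:3][n:5][n:8]2c1`

`c1coc(-c2cc[c:6]([N:7]=[N+:3]=[N-:5])[n:8]c2)n1>>c1coc(-c2cc[c:6]3[n:7][n:3][n:5][n:8]3c2)n1`

Read from left to right, both reactions drawn here are of one class: each is an azide-tetrazole ring closure.

The tert-butoxy member and the oxazol-2-yl member share one core: a pyridine ring with an azide chain on C6. C6 is the ring carbon next to the ring nitrogen N8, and the chain runs from C6 through N7 and N3 to the terminal nitrogen N5. In both reactions the one new bond as drawn is N8-N5, which joins the terminal azide nitrogen to the ring nitrogen, and no bond breaks. C6-N7 gains double-bond character. The atoms C6, N7, N3, N5 and N8 then make up a tetrazole ring. The one group that differs stands on the ring carbon opposite C6. That carbon is neither a reacting atom nor a neighbour of one: one ring carbon separates it from N8, and two separate it from C6. In the tert-butoxy member the group is bound to that carbon through its ether oxygen. In the oxazol-2-yl member it is a five-membered oxazole ring, bound through its carbon between oxygen and nitrogen. Each product is a fused bicycle, a five-membered tetrazole ring sharing one edge with the six-membered ring, which still bears the group.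

Each structure is the one optimised at B3LYP-D3(BJ)/def2-SVP, whatever the level of its energy; which barrier is the lower is said only for gaps over 1.0 kcal/mol; every barrier below is an electronic energy in the gas phase; the two barriers have the same kind of zero: the reactant at its lowest located minimum.

At M06-2X/def2-TZVP one finds a barrier of 25.7 kcal/mol for the tert-butoxy member and of 23.7 kcal/mol for the oxazol-2-yl member: the oxazol-2-yl member has the lower barrier, by 2.0 kcal/mol.

The barriers at ωB97M-V/def2-TZVP are 22.0 kcal/mol for the tert-butoxy member and 20.2 kcal/mol for the oxazol-2-yl member, a gap of 1.8 kcal/mol with the oxazol-2-yl member as the lower.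

Between M06-2X/def2-TZVP and ωB97M-V/def2-TZVP the two barriers move by -3.7 kcal/mol (the tert-butoxy member) and -3.5 kcal/mol (the oxazol-2-yl member); taken as the oxazol-2-yl member's barrier less the tert-butoxy member's, the gap is -2.0 kcal/mol at M06-2X/def2-TZVP and -1.8 kcal/mol at ωB97M-V/def2-TZVP, a move of 0.2 kcal/mol.

Among 424 counted pairs that 368 reactions of the class form, the same change of level moves a barrier by 3.5 kcal/mol in the median and a pair's gap by 0.1 kcal/mol, sizes without sign; eight of ten gaps move by 0.1 kcal/mol or less; counted over the 58 pairs whose gap is called at M06-2X/def2-TZVP: the same order at ωB97M-V/def2-TZVP in 51, the other order in none, too close to call in 7; this pair is among those counted.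

For a further pair of this class, carry the gap over from M06-2X/def2-TZVP to ωB97M-V/def2-TZVP unchanged and allow 0.1 kcal/mol, which covers eight cases of ten; against a gap's 0.1 kcal/mol, a barrier's own median move is 3.5 kcal/mol: twice as much or more; these numbers are on the change of level alone, not on how true either level is.

Here the gap moves by 0.2 kcal/mol, which is beyond the allowance of 0.1 kcal/mol; the pair's order holds: the oxazol-2-yl member has the lower barrier at M06-2X/def2-TZVP and at ωB97M-V/def2-TZVP.

How often such an estimate holds was counted on some computed cases of the class; for further cases it may hold less often.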